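Which bonds have to be made and which broken in `[CH:3]#[N+:1][CH2-:9].Fc1cccc([C:4]#[CH:7])c1>>Fc1cccc([C:4]2=[CH:7][CH:3]=[N:1][CH2:9]2)c1`?

As drawn, from left to right, this step is a 1,3-dipolar cycloaddition of a nitrile ylide to an alkyne.

Two bonds form, C3-C7 and C9-C4, and the drawing has none that breaks.

What does each molecule bring to those bonds? The nitrile ylide, `[CH:3]#[N+:1][CH2-:9]`, has C3 bearing one hydrogen and triply bonded to N1, which carries the formal positive charge. N1 is singly bonded to C9, a methylene end with the formal negative charge. The alkyne, `[CH:7]#[C:4]c1cccc(F)c1`, is terminal: C7 bears one hydrogen, and C4 bears a benzene ring with fluorine meta to the alkyne.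

Which end meets which? The methylene carbon C9 bonds to the aryl-bearing C4, and C3 bonds to the terminal C7.

What is new in the product, `Fc1cccc([C:4]2=[CH:7][CH:3]=[N:1][CH2:9]2)c1`? It has a five-membered ring holding one nitrogen, and the formal charges are gone. The carbon-nitrogen link at C3 is now a double bond, and C7-C4 is drawn double where the alkyne had it triple. C4 now bears the aryl ring and C9.

Measured from the separated molecules, the two barriers share one level, B3LYP-D3(BJ)/def2-SVP in the gas phase, which also gave geometries and harmonic frequencies; in this class two molecules meet at the saddle point. A barrier with zero-point energy is the electronic barrier plus the change in the energy that vibrations retain at absolute zero. The electronic barrier of this step, 5.4 kcal/mol, becomes 6.3 kcal/mol with zero-point energy: the correction amounts to +0.9 kcal/mol. +0.9 kcal/mol is the median correction over 167 of the class's steps, and +0.5 kcal/mol to +1.2 kcal/mol holds four in five of them; the step told here lies inside that range. Adding 0.9 kcal/mol to the electronic barrier of each of these steps gave the one with zero-point energy to within 0.4 kcal/mol in at least four cases in five: the margin to keep. For this step the sum is 6.3 kcal/mol, the computed barrier 6.3 kcal/mol: a gap of 0.0 kcal/mol, inside the margin.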